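`CC(=O)O/[CH:5]=[CH:2]/[CH:8]=[CH2:4].C[C:1](C)=[CH:3][N+](=O)[O-]`

What does "the barrier" of this step mean, when one saddle point carries several correct numbers?

The ring in which the bonds change has six atoms: C5, C2, C8 and C4 from one molecule, C3 and C1 from the other, in `CC(=O)O/[CH:5]=[CH:2]/[CH:8]=[CH2:4].C[C:1](C)=[CH:3][N+](=O)[O-]>>CC(=O)O[C@H:5]1[CH:2]=[CH:8][CH2:4][C@@H:3]([N+](=O)[O-])[C:1]1(C)C`. As drawn, from left to right, this step is a Diels-Alder reaction. The new bonds are C4-C3 and C5-C1. C8-C2 rises to a double bond, while C4-C8, C2-C5 and C3-C1 each drop to a single bond. C5 carries the acetoxy group, C3 the nitro group and C1 two methyl groups. The transition state is endo, with the nitro group as the reference group.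

How high does this saddle point stand? How does that number move from one kind of energy to the next? From which starting point is it counted?

Unless something else is named, an energy here is an electronic energy at ωB97M-V/def2-TZVP on geometries from B3LYP-D3(BJ)/def2-SVP in the gas phase and a barrier is counted from the separated molecules. The calculation gives a 21.3 kcal/mol barrier at ωB97M-V/def2-TZVP//B3LYP-D3(BJ)/def2-SVP in the gas phase, in electronic energy, above the separated molecules. Zero-point energy comes in next, and the step then has a 23.2 kcal/mol barrier at ωB97M-V/def2-TZVP//B3LYP-D3(BJ)/def2-SVP in the gas phase, in electronic energy with zero-point energy, above the separated molecules.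

The enthalpy of activation is the energy difference between transition state and reactants at constant pressure, with thermal energy and pressure-volume work included. For this step the enthalpy count is a 22.2 kcal/mol barrier at ωB97M-V/def2-TZVP//B3LYP-D3(BJ)/def2-SVP in the gas phase, in enthalpy, above the separated molecules.

Free energy is the following kind, and with harmonic modes the step has a 37.5 kcal/mol barrier at ωB97M-V/def2-TZVP//B3LYP-D3(BJ)/def2-SVP in the gas phase, in free energy (harmonic, 1 atm), above the separated molecules. The low-mode treatment gives a 38.0 kcal/mol barrier at ωB97M-V/def2-TZVP//B3LYP-D3(BJ)/def2-SVP in the gas phase, in free energy (low modes after Grimme, 1 atm), above the separated molecules. The standard state is the remaining setting. On the molar standard state, the harmonic count stands at a 35.6 kcal/mol barrier at ωB97M-V/def2-TZVP//B3LYP-D3(BJ)/def2-SVP in the gas phase, in free energy (harmonic, 1 M), above the separated molecules. The low-mode count on that state is a 36.1 kcal/mol barrier at ωB97M-V/def2-TZVP//B3LYP-D3(BJ)/def2-SVP in the gas phase, in free energy (low modes after Grimme, 1 M), above the separated molecules.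

The count can also start at the minimum at the reactant end of the path, the complex of the two partners. From there, the step has a 26.0 kcal/mol barrier at ωB97M-V/def2-TZVP//B3LYP-D3(BJ)/def2-SVP in the gas phase, in electronic energy, above the complex of the two partners. The harmonic count from that zero is a 30.2 kcal/mol barrier at ωB97M-V/def2-TZVP//B3LYP-D3(BJ)/def2-SVP in the gas phase, in free energy (harmonic, 1 atm), above the complex of the two partners. The low-mode count from it is a 29.0 kcal/mol barrier at ωB97M-V/def2-TZVP//B3LYP-D3(BJ)/def2-SVP in the gas phase, in free energy (low modes after Grimme, 1 atm), above the complex of the two partners. How far apart do the two zeros lie? Counted from the complex of the two partners the barrier in electronic energy at B3LYP-D3(BJ)/def2-SVP in the gas phase is 7.0 kcal/mol higher than counted from the separated molecules. Keep basis-set superposition in mind: with a double-zeta basis, partners that sit close use each other's basis functions, so the complex and the saddle point both come out a few kcal/mol too low relative to the separated molecules.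

The path leads to `CC(=O)O[C@H]1C=CC[C@@H]([N+](=O)[O-])C1(C)C`, in which a six-membered ring has closed. The step has a -42.0 kcal/mol reaction energy at ωB97M-V/def2-TZVP//B3LYP-D3(BJ)/def2-SVP in the gas phase, in electronic energy, between the minima at the two ends of the path. The step shows a -36.6 kcal/mol reaction energy at B3LYP-D3(BJ)/def2-SVP in the gas phase, in electronic energy, between the minima at the two ends of the path.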